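`C/[CH:4]=[CH:1]/[CH2:7][O:2]/[CH:9]=[CH:5]/C1CC1>>C[C@H:4]([CH:1]=[CH2:7])[C@@H:5](C1CC1)[CH:9]=[O:2]`

`C/[CH:4]=[CH:1]/[CH2:7][O:2]/[CH:9]=[CH:5]/c1cccnc1>>C[C@@H:4]([CH:1]=[CH2:7])[C@H:5](c1cccnc1)[CH:9]=[O:2]`

Taken from left to right as drawn, the one reaction is a Claisen-type [3,3]-sigmatropic rearrangement of an allyl vinyl or allyl aryl ether, sulfide or amine and so is the other.

Same skeleton in both reactions, and the same labels. The left-hand side is one open-chain ether: O2 carries C7 on one side and C9 on the other, C7 is joined to C1, C1 is double-bonded to C4, which bears a methyl group, and C9 is double-bonded to C5. The right-hand side is again one molecule, an aldehyde with C9 as its carbonyl carbon and a terminal alkene made up of C1 and C7. Bonds, told once for both: C5-C4 forms, a new carbon-carbon bond, and O2-C7 breaks. C9-O2 rises to a double bond and C7-C1 rises to a double bond, while C5-C9 drops to a single bond and C1-C4 drops to a single bond. The one change between the reactions is the group on C5: a three-membered carbon ring in the cyclopropyl member, a six-membered ring holding one nitrogen in the 3-pyridyl member, bound through a ring carbon in each. On the left-hand side that group stands directly on C5, a carbon of the vinyl unit. On the right-hand side it stands on the same atom, now singly bonded to C4 and C9.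

The level B3LYP-D3(BJ)/def2-SVP and electronic energy are common to the four reaction energies; the structures of reactants and products were optimised once, in the gas phase, and both media use them; a reaction energy is, for both members, the difference between the reactant and the product, each at its lowest located minimum, left-hand side subtracted from right-hand side; reaction energies are ranked with their signs, the more negative being the lower, and not ranked at 1.0 kcal/mol or less apart.

The reaction energies in the gas phase are -13.4 kcal/mol (the cyclopropyl member) and -10.3 kcal/mol (the 3-pyridyl member): the cyclopropyl member is lower in reaction energy by 3.1 kcal/mol.

The cyclopropyl member's reaction energy in a conductor-like polarizable continuum model of toluene amounts to -13.9 kcal/mol, the 3-pyridyl member's to -10.7 kcal/mol; the two differ by 3.2 kcal/mol, with the cyclopropyl member the lower.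

Run the 3-pyridyl member's reaction forwards and the cyclopropyl member's backwards, on paper: the energy of that exchange is the 3-pyridyl member's reaction energy less the cyclopropyl member's.

On going from the gas phase to the conductor-like model of toluene the reaction energy of the cyclopropyl member shifts by -0.5 kcal/mol, the one of the 3-pyridyl member by -0.4 kcal/mol; that takes the difference from +3.1 kcal/mol to +3.2 kcal/mol: a change of 0.1 kcal/mol.

For 1,477 pairs from 1,515 reactions of the class, the median shift of a reaction energy is 0.6 kcal/mol in size, the median change of a difference 0.3 kcal/mol; eight in ten differences change by 0.6 kcal/mol or less; of 1,083 pairs with a lower member in the gas phase, that member is still the lower in the conductor-like model of toluene in 1,015, the other one in none, and the call is too close in 68; that count includes this pair.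

On a further pair from this class, carry the difference in the gas phase over unchanged; eight times out of ten the difference in the conductor-like model of toluene lies within 0.6 kcal/mol of that; in 1,015 of the 1,083 ranked pairs the lower member stays the same; for a single reaction energy the median shift is 0.6 kcal/mol, two times the difference's 0.3 kcal/mol or more; the counts compare one setting with the other and give no verdict on the continuum model.

In this pair the difference changes by 0.1 kcal/mol, within the rule's 0.6 kcal/mol; the ranking is the same both times: the cyclopropyl member lies lower in the gas phase and in the conductor-like model of toluene.

How often such an estimate holds was counted on some computed cases of the class; for further cases it may hold less often.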